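`CC[S+:5]([CH2:1][CH3:9])[CH-:6]c1c(F)c(F)c(F)c(F)c1F>>[CH2:9]=[CH2:1].CC[S:5][CH2:6]c1c(F)c(F)c(F)c(F)c1F`

`CC[S+:5]([CH-:6]C)[CH2:1][CH3:9]>>CC[S:5][CH2:6]C.[CH2:1]=[CH2:9]`

The two reactions drawn here belong to one class: read from left to right, each is an alpha',beta elimination of a free sulfonium ylide over five centres, the ylide carbon taking the beta hydrogen, giving an alkene and a sulfide.

The group on C6 is the single change between the two structures: the pentafluorophenyl member carries a pentafluorophenyl ring there, the methyl member a methyl group. In each reactant S5 is a sulfonium centre with a formal positive charge, bonded to C6 and to two ethyl groups. C6 is the ylide carbon: it bears the formal negative charge, one hydrogen and the varied group. One ethyl group reacts, through its methylene carbon C1, bonded to S5, and its methyl carbon C9, which holds H9. The other ethyl group stays on sulfur unchanged. In both members H9 passes from C9 to C6: the bond H9-C6 forms and the bond H9-C9 breaks. The bond C1-S5 breaks as well, and C9-C1 rises to a double bond. The varied group stands directly on a reacting atom: C6 gains the bond to the former H9 and keeps its bond to S5. The products are ethene, made of C9 and C1, and a neutral sulfide in which S5 joins the remaining ethyl group to C6, now bearing two hydrogens and the varied group. This sulfide is ethyl pentafluorobenzyl sulfide in the pentafluorophenyl member and diethyl sulfide in the methyl member.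

The two barriers have the same kind of zero: the reactant at its lowest located minimum; every barrier below is an electronic energy in the gas phase; gaps of 1.0 kcal/mol or less are left uncalled; no structure is optimised anew for either level: the geometries are those of B3LYP-D3(BJ)/def2-SVP.

At B3LYP-D3(BJ)/def2-SVP, the pentafluorophenyl member has a barrier of 13.8 kcal/mol and the methyl member one of 10.3 kcal/mol; the gap is 3.5 kcal/mol, and the lower barrier is the methyl member's.

The barriers at ωB97M-V/def2-TZVP are 23.1 kcal/mol for the pentafluorophenyl member and 19.0 kcal/mol for the methyl member; the gap is 4.1 kcal/mol, and the lower barrier is the methyl member's.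

Going from B3LYP-D3(BJ)/def2-SVP to ωB97M-V/def2-TZVP, the barrier of the pentafluorophenyl member moves by +9.3 kcal/mol, that of the methyl member by +8.7 kcal/mol: the gap (the methyl member's barrier less the pentafluorophenyl member's) goes from -3.5 kcal/mol to -4.1 kcal/mol and so moves by 0.6 kcal/mol.

Among 40 counted pairs that 33 reactions of the class form, the sizes of the moves have these medians: 9.7 kcal/mol for a barrier, 0.8 kcal/mol for a gap; for eight of ten gaps the move is 1.2 kcal/mol or less; among the 24 pairs with a called gap at B3LYP-D3(BJ)/def2-SVP the order is the same at ωB97M-V/def2-TZVP for 21, the other way round for none and too close to call for 3; this pair is one of those counted.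

If a further pair of this class is in question, the gap at B3LYP-D3(BJ)/def2-SVP carries over to ωB97M-V/def2-TZVP as it is, within 1.2 kcal/mol in eight cases of ten; against a gap's 0.8 kcal/mol, a barrier's own median move is 9.7 kcal/mol: twice as much or more; none of these numbers says how accurate either level is.

The gap of this pair moves by 0.6 kcal/mol, which lies within the 1.2 kcal/mol that covers eight cases of ten; the methyl member has the lower barrier at B3LYP-D3(BJ)/def2-SVP and at ωB97M-V/def2-TZVP alike: the order holds.

How often such an estimate holds was counted on some computed cases of the class; for further cases it may hold less often.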